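The bonds to be broken can be read off the drawn step, `CO[C:5]1=[CH:9][CH2:4][S:3](=O)(=O)[C:6]1(C)C>>CO[C:5]([CH:9]=[CH2:4])=[C:6](C)C.O=[S:3]=O`: C4-S3 and C6-S3. No bond forms between atoms that stand apart in the reactant. As drawn, from left to right, this step is a cheletropic loss of sulfur dioxide from a 3-sulfolene to a diene. The reactant is drawn as a five-membered ring. Its sulfur, S3, carries two oxygens, C5 carries a methoxy group, C6 carries two methyl groups and C4 carries two hydrogens. S3 leaves with both oxygens, and the carbon fragment keeps the methoxy group on C5 and both methyl groups on C6. C4-C9 rises to a double bond and C5-C6 rises to a double bond in the same step, while C9-C5 drops to a single bond.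

The two bonds to sulfur thus end on different carbons, one bearing hydrogens and the other methyl groups. How far has each stretched at the transition state, and how much of each remains? The optimised reactant has C4-S3 at 1.83 Å at the reactant end of the path and C6-S3 at 1.88 Å. The saddle point, with a single imaginary frequency of 248i cm-1, has lengths of 2.47 Å for C4-S3 and 2.17 Å for C6-S3 at the transition state. In the motion across it, of the stretching of the two breaking bonds in the imaginary mode, C4-S3 makes up 68%. Charges are IAO charges and bond orders are Wiberg bond orders in the IAO basis, at B3LYP-D3(BJ)/def2-SVP. The structure retains a bond order of 0.27 for C4-S3 at the transition state and a bond order of 0.43 for C6-S3. C4-S3 has covered 65% of the way to its product bond order, and C6-S3 has covered 44% of the way to its product bond order. At the transition state, C6-S3 is less advanced than C4-S3. The carbon chain at this point shows a bond order of 1.45 for C4-C9 at the transition state, a bond order of 1.18 for C5-C6 and a bond order of 1.40 for C9-C5.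

Where between reactant and products does this structure lie? The two breaking bonds have made 55% of their change in bond order on average, and this is a central transition state. The path runs in one stage. What happens to the charge on the departing sulfur? The comparison sets S3 with a charge of 1.88 e at the reactant end of the path beside S3 with a charge of 1.47 e at the transition state.

How high is the climb, and where does the step end? The setting, unless another is named: electronic energy, ωB97M-V/def2-TZVP//B3LYP-D3(BJ)/def2-SVP, the gas phase, with a barrier measured from the reactant at its lowest located minimum. The calculation gives a barrier of 37.0 kcal/mol at ωB97M-V/def2-TZVP//B3LYP-D3(BJ)/def2-SVP in the gas phase, in electronic energy, above the reactant at its lowest located minimum. For the end of the step, the computed value is a 23.0 kcal/mol reaction energy at ωB97M-V/def2-TZVP//B3LYP-D3(BJ)/def2-SVP in the gas phase, in electronic energy, between the separate, relaxed molecules of the two sides.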